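`FC(F)(F)[C:2]([CH:7]=[CH2:3])=[O:6].C1[CH:5]=[CH:9]1`

Student: Which bonds have to be made and broken between C3, C5, O6 and C9 when these two molecules combine?

Tutor: Let us start from the step as drawn: `FC(F)(F)[C:2]([CH:7]=[CH2:3])=[O:6].C1[CH:5]=[CH:9]1>>FC(F)(F)[C:2]1=[CH:7][CH2:3][C@@H:5]2C[C@@H:9]2[O:6]1`. The step drawn here, read from left to right, is a hetero-Diels-Alder reaction of a heterodiene with an alkene.

Two bonds have to be made, C3-C5 and O6-C9, and each of them joins one molecule to the other. No connection between two atoms is broken outright; what gives way are drawn double bonds. C3-C7 drops to a single bond, C2-O6 drops to a single bond, and C5-C9 drops to a single bond. C7-C2 rises to a double bond.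

The heterodiene `[CH2:3]=[CH:7][C:2](=[O:6])C(F)(F)F` is a ketone whose four-atom chain runs C3, C7, C2, O6, with a double bond at each end of that chain. The alkene `[CH:9]1=[CH:5]C1` is cyclopropene, a three-membered ring whose double bond is C5-C9. The product `FC(F)(F)[C:2]1=[CH:7][CH2:3][C@@H:5]2C[C@@H:9]2[O:6]1` is one bicyclic molecule: a six-membered ring of O6, C2, C7, C3, C5 and C9 shares the C5-C9 edge with the three-membered ring.

The trifluoromethyl group stands on C2, and C3 is an unsubstituted methylene end. C5 and C9 each bear one hydrogen, and both are drawn as stereocentres in the product.

The geometries, the harmonic frequencies and the energies all come from one level, B3LYP-D3(BJ)/def2-SVP in the gas phase; for both reaction energies the reactant side's energy is taken off the product side's: a difference between the separate, relaxed molecules of the two sides; in this class two molecules become one; each species counts as an ideal gas at 1 atm, 298.15 K. The electronic reaction energy of this step, -60.5 kcal/mol, becomes -41.2 kcal/mol in free energy: the correction amounts to +19.3 kcal/mol. Two molecules end as one, so free motion has turned into vibration: the entropy term alone comes to +15.0 kcal/mol; the remaining +4.3 kcal/mol of the correction comes from zero-point energy and thermal enthalpy. Class aside, over 22,021 computed steps in which two molecules become one, none larger than 28 non-hydrogen atoms, the correction has a median of +18.1 kcal/mol, and four in five lie between +16.1 kcal/mol and +19.7 kcal/mol; a step of an unknown class can go by this: add 18.1 kcal/mol to its electronic reaction energy, give or take 2.0 kcal/mol. That count is mostly of cycloadditions, though, and a whole class of any kind can lie outside its margin, often at about 15 kcal/mol. Among 174 counted steps of this class the median correction is +19.1 kcal/mol; +18.3 kcal/mol to +19.8 kcal/mol holds four in five; this step lies inside that range. For a further step of the class: add 19.1 kcal/mol to its electronic reaction energy to obtain the one in free energy; margin 0.8 kcal/mol, that range's farthest reach from its median; neither margin says how accurate a reaction energy is at this level: each measures the spread of the correction. Here the rule by the count of molecules yields -42.4 kcal/mol and the calculation -41.2 kcal/mol: a gap of 1.2 kcal/mol, inside that rule's margin of 2.0 kcal/mol. With the class's median instead, -60.5 kcal/mol plus 19.1 kcal/mol makes -41.4 kcal/mol, 0.2 kcal/mol away from the computed -41.2 kcal/mol, inside the class's margin of 0.8 kcal/mol; the nearer estimate is the class's.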